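`C/[C:5](O)=[N:8]/[CH:1](C)[CH:7]=O`

Which bond is made and which is broken, C5-C7 or C1-C7, in the step `C/[C:5](O)=[N:8]/[CH:1](C)[CH:7]=O>>C[C:5](O)(/[N:8]=[CH:1]\C)[CH:7]=O`? The steps of its class are taken from two public data sets and computed anew: those in which the same pattern of bonds between the same elements forms, breaks and changes in order.

C5-C7 is the new bond, and C1-C7 breaks. C7 is the carbon of a formyl group: it bears one hydrogen and a doubly bonded oxygen, and it keeps both through the step. The formyl group therefore changes the carbon that carries it, from C1 to C5. One molecule gives one molecule, and the two are isomers.

What does the reactant offer at these atoms? It is an open chain with no ring and no formal charge. C5 bears a methyl group and a hydroxyl group, and a double bond joins it to N8. N8 has no hydrogen and is joined by a single bond to C1. C1 is a saturated carbon with one hydrogen, one methyl group and the formyl group.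

What becomes of the bonds at nitrogen? N8 stands between the two carbons that exchange the formyl group. C1-N8 rises to a double bond, and C5-N8 drops to a single bond.

Which atoms take part at the saddle point? There, the reacting atoms C1, N8, C5 and C7 form a ring of four atoms. The hydroxyl group and both methyl groups stay on their carbons, and so does the hydrogen on C1.

What is new in the product? C5 now carries four single bonds, to a methyl group, a hydroxyl group, N8 and the formyl group, while C1 carries a hydrogen and a methyl group and is doubly bonded to N8.

Barriers from the minimum at the reactant end of the path, in electronic energy, in the gas phase, on geometries optimised at B3LYP-D3(BJ)/def2-SVP. 71.7 kcal/mol at M06-2X/def2-TZVP, 74.6 kcal/mol at ωB97M-V/def2-TZVP: this step's barrier moves by +2.9 kcal/mol between the two. Its class, 135 steps computed alike, has a median of +0.7 kcal/mol for that change, with eight of ten from -1.7 kcal/mol to +2.5 kcal/mol: this step lies over the upper end of that span. Add the class's median to a barrier at M06-2X/def2-TZVP: in eight of ten or more of these steps the sum lay within 2.4 kcal/mol of the barrier at ωB97M-V/def2-TZVP; on a next step of the class allow for as much. For this step the sum is 72.4 kcal/mol and the barrier at ωB97M-V/def2-TZVP 74.6 kcal/mol: 2.2 kcal/mol apart, within the allowance; that allowance is the span's longer side: a step can lie beyond the nearer end of the span and within the allowance; taken as it is, the barrier at M06-2X/def2-TZVP misses that at ωB97M-V/def2-TZVP by 2.9 kcal/mol; this step is itself among the 135 steps counted.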